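What has to happen to the bonds in `CC(C)c1ccccc1-[c:6]1[n:3][n:2][n:9](C)[n:8]1>>CC(C)c1ccccc1[C:6]#[N+:8][N-:9]C.[N:3]#[N:2]`, and how high is the barrier to it?

The step drawn here, read from left to right, is a loss of dinitrogen from a 2,5-disubstituted tetrazole to a nitrile imine. Two bonds have to break, C6-N3 and N9-N2, and nothing joins two atoms that were apart in the reactant. Two further bonds stay in place and change their bond order, C6-N8 and N2-N3.

Let us read these off the reactant. The tetrazole ring has five atoms, one carbon and four nitrogens, and going round it you meet C6, N3, N2, N9, N8 and then C6 again. C6 is the ring's one carbon. Beyond its two ring bonds it bears an aryl group: a benzene ring with one carbon bonded to C6 and an isopropyl group on the neighbouring ring carbon. N9 is bonded to N2 and N8, and it carries the methyl group. N2, N3 and N8 carry no substituent.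

Each of the two breaking bonds links an atom of one future fragment to an atom of the other, so cutting both opens the ring into two fragments. One holds N3 and N2 alone and leaves as dinitrogen, with N2-N3 drawn as a triple bond. The other is an open chain of C6, N8 and N9, in which N8 keeps both of its ring neighbours. There C6-N8 is drawn as a triple bond, N8 bears a formal positive charge and N9 a formal negative charge. The aryl group stays on C6 and the methyl group on N9.

The geometries come from B3LYP-D3(BJ)/def2-SVP; the barriers, electronic energies in the gas phase, count from the minimum at the reactant end of the path. This step's barrier is 42.1 kcal/mol at B3LYP-D3(BJ)/def2-SVP and 38.1 kcal/mol at B3LYP-D3(BJ)/def2-TZVP: it moves by -4.0 kcal/mol. The class's own record, 55 steps computed alike: a median move of -3.4 kcal/mol, eight of ten from -3.7 kcal/mol to -3.3 kcal/mol: this step lies under the lower end of that span. In eight of ten or more of these steps the class's median, added to the barrier at B3LYP-D3(BJ)/def2-SVP, gave the barrier at B3LYP-D3(BJ)/def2-TZVP to within 0.3 kcal/mol: on a next step of the class computed alike allow for that much. For this step the sum is 38.7 kcal/mol and the barrier at B3LYP-D3(BJ)/def2-TZVP 38.1 kcal/mol: 0.6 kcal/mol apart, outside the allowance; taken as it is, the barrier at B3LYP-D3(BJ)/def2-SVP misses that at B3LYP-D3(BJ)/def2-TZVP by 4.0 kcal/mol; this step is itself among the 55 steps counted.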